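In `CC(=O)[CH:9]=[N+:2]=[N-:8].C[C:4](C1CC1)=[S:6]>>CC(=O)[C@H:9]1[N:2]=[N:8][C@@:4](C)(C2CC2)[S:6]1`, the bonds to be made are C9-S6 and N8-C4, and C9-N2 and S6-C4 each drop to a single bond. The step drawn here, read from left to right, is a 1,3-dipolar cycloaddition of a diazo compound to a thiocarbonyl group. The diazo compound `CC(=O)[CH:9]=[N+:2]=[N-:8]` has a chain of three atoms, C9, N2 and N8, drawn with a positive charge on N2 and a negative charge on N8. C9 is the carbon end of that chain; it carries one hydrogen and an acetyl group, whose carbonyl carbon is bonded straight to C9. The thiocarbonyl compound `C[C:4](=[S:6])C1CC1` has S6 doubly bonded to C4, and C4 carries a methyl group and a cyclopropyl group. The product `CC(=O)[C@H:9]1[N:2]=[N:8][C@@:4](C)(C2CC2)[S:6]1` is a five-membered ring with no formal charges, in which S6 lies between C9 and C4, and N2 and N8 form the other link between those two carbons. Its ring carbons C9 and C4 are both stereocentres, each drawn with a set configuration. Every structure stays as optimised in the gas phase; a solvent model changes the energy alone; each barrier stands above the separated molecules; the level is B3LYP-D3(BJ)/def2-SVP throughout, and the kind of energy is electronic. This step has a barrier of 7.3 kcal/mol in the gas phase and one of 9.7 kcal/mol in a conductor-like polarizable continuum model of acetonitrile; the shift with the change of medium is +2.4 kcal/mol. Among the steps counted for the class, 46 in all, the shifts centre on a median of +1.8 kcal/mol, with eight of ten inside +0.8 kcal/mol to +2.6 kcal/mol; this step, itself counted, lies within that span. If a further step of this class is in question, the barrier in the conductor-like model of acetonitrile is estimated as the one in the gas phase plus 1.8 kcal/mol; the margin that goes with the estimate is 1.0 kcal/mol, the span's greatest distance from the median; that margin is on the change of medium alone; with 1.0 kcal/mol of margin on 1.8 kcal/mol, eight cases of ten share the sign of the shift, while its size runs from +0.8 kcal/mol to +2.6 kcal/mol. For the step at hand, 7.3 kcal/mol plus 1.8 kcal/mol gives 9.1 kcal/mol; computed in the conductor-like model of acetonitrile, the barrier is 9.7 kcal/mol; the two lie 0.6 kcal/mol apart, inside the margin; with nothing added the gap would be 2.4 kcal/mol.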